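`O=[C:4]1[CH:6]=[C:9](OC(F)(F)F)[C@H:2]1F`

The bonds at issue are C4-C2, C4-C6, C9-C2 and C6-C9, the four bonds of the ring in the reaction as drawn: `O=[C:4]1[CH:6]=[C:9](OC(F)(F)F)[C@H:2]1F>>O=[C:4]=[CH:6]/[C:9](OC(F)(F)F)=[CH:2]/F`. On the left stands a four-membered ring ketone. C4 is the carbonyl carbon and is joined in the ring to C6 and to C2. C6 bears one hydrogen and is doubly bonded to C9. C9 carries the trifluoromethoxy group through its oxygen. C2 bears hydrogen and fluorine, closes the ring between C9 and C4, and is the one stereocentre of the molecule. On the right stands an open chain of the same atoms, with the carbonyl oxygen at one end and the fluorine at the other. Reactant and product are isomers, and no pair of atoms that is unbonded on the left is bonded on the right, so nothing new has to be joined. One bond has to go: C4-C2 breaks, and the ring opens. The remaining three bonds of the ring stay in place and change their order. C4-C6 rises to a double bond, which leaves C4 with two double bonds, one to oxygen and one to C6: the carbonyl has become a ketene. C9-C2 rises to a double bond, and C6-C9 drops to a single bond. At each carbon the product has four bonds: C4 has its two double bonds, C6 has a double bond, a single bond and its hydrogen, C9 has a double bond and two single bonds, and C2 has a double bond, its hydrogen and its fluorine. C2 has three neighbours in the product, and the stereocentre is gone. The fluorine stays on C2 and the trifluoromethoxy group stays on C9, and none of their bonds is among those that change. The whole rearrangement is thus a ring opening of one molecule, confined to four carbons, and the question left is how high its barrier stands.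

Energies are electronic, at B3LYP-D3(BJ)/def2-SVP; the barrier is counted from the minimum at the reactant end of the path; each number in a solvent rests on single points at the gas-phase geometries and is set against the gas phase; 0.5 kcal/mol or less counts as about the same. The calculation finds a barrier of 21.1 kcal/mol in the gas phase. In acetonitrile the conductor-like model raises the barrier by 1.9 kcal/mol and SMD raises it by 2.7 kcal/mol. In toluene the conductor-like model raises the barrier by 1.1 kcal/mol and SMD raises it by 1.9 kcal/mol. Acetonitrile leaves the barrier 0.8 kcal/mol above where toluene leaves it, both in the conductor-like model. By charge is meant the IAO charge. The labelled atoms as drawn are the carbons C2, C4, C6 and C9, where C4-C2 breaks, C4-C6 rises to a double bond, C9-C2 rises to a double bond and C6-C9 drops to a single bond. The labelled atoms bear about as much charge, whatever its sign, at the transition state as at the reactant end of the path: within 0.10 e. Of every 100 of the 8,461 steps computed alike whose labelled atoms bear about as much charge, signs aside, at the transition state, within 0.10 e, acetonitrile in the conductor-like model lowers the barrier in 54, leaves it about the same in 33 and raises it in 13: this step is one of the 13 with the higher barrier; in SMD acetonitrile raises this step's barrier.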